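The forecaster could see two drawn structures and the list of bonds that change, and nothing else: no geometry of the saddle point, no energy, no bond order. The reactant is `C[N:3](O)[CH:6](N)[CH:1](C)[OH:4]` and the product is `C[N:3](O)[CH:1](C)[CH:6](N)[OH:4]`. In the reactant the hydroxyl oxygen O4 is bonded to C1, the carbon that bears a methyl group, and N3 is bonded to C6, the carbon that bears the amino group. N3 itself carries a methyl group and a hydroxyl group. In the product the two groups have changed places. C6-N3 breaks and C1-O4 breaks, while C6-O4 forms and C1-N3 forms. The four reacting atoms make a ring of four at the transition state.

The forecaster reasoned that a ring this small, with two single bonds partly broken at once, should cost a lot of energy. It reasoned that each migrating atom would have poor overlap, because it would have to bind to both carbons together. The forecaster thought that the lone pairs on the migrating atoms should soften this. It reasoned that the methyl group and the amino group would each steady some positive charge on its carbon, so that the barrier should come out below what the bare exchange would demand. The forecaster judged the two isomers to be almost equal in stability, and it expected a transition state of central position for that reason. It expected both breaking bonds to be stretched to a like degree. The forecaster argued that the bond to nitrogen should be the somewhat longer of the two, because it thought nitrogen the larger atom and its bond the slightly weaker one.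

Now to what the calculation gives, geometry to begin with. The saddle point has C6-N3 at 2.34 Å and C1-O4 at 2.01 Å and C6-O4 at 2.24 Å and C1-N3 at 2.09 Å at the transition state. On the two distances to the oxygen: C6-O4 at the transition state, 2.24 Å, is longer than C1-O4, 2.01 Å.

A distance alone does not say what remains of a bond. For that, by bond order is meant the Wiberg bond order in the IAO basis, by charge the IAO charge, at B3LYP-D3(BJ)/def2-SVP on the data set's geometries. For the two bonds that break, the calculation gives a C6-N3 bond order of 0.21 at the transition state and a C1-O4 bond order of 0.35. For the two that form, the bond order of C6-O4 at the transition state, 0.18, is smaller than that of C1-N3, 0.34. Counted as a share of each bond's whole change: C6-N3 has made 79% of its change in bond order at the transition state, and C1-O4 has made 65% of its change in bond order. On the forming side, C6-O4 has made 16% of its change in bond order, and C1-N3 has made 34% of its change in bond order. Around C6, at the transition state, C6-N3 is further along than C6-O4. Around C1, at the transition state, C1-O4 is further along than C1-N3. Over the whole ring, on average the four forming and breaking bonds stand at 48% of their change in bond order at the transition state.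

The charges tell where the electrons sit in this ring. On the two migrating atoms the calculation gives a charge of -0.76 e on O4 and a charge of -0.26 e on N3. The two carbons carry a charge of 0.15 e on C6 and a charge of 0.08 e on C1.

What remains is the height of the climb. A word on conventions: energies are given in electronic energy at B3LYP-D3/TZVP in the gas phase, unless something else is named, and a barrier is counted from the reactant as the data set optimised it on its own. Bond orders and charges are ours, at B3LYP-D3(BJ)/def2-SVP on the geometries of the RGD1 data set; the energies are that set's own, at B3LYP-D3/TZVP; the set assigned the saddle point to this reaction with a trained classifier, and it reports no path followed from it at a DFT level. The data set lists this step in the opposite direction: the side told here as the reactant is the one that it lists as the product, and the barrier told here is counted from the data set's own energies of the saddle point and of that side. For the exchange of the two groups the calculation gives a barrier of 79.6 kcal/mol in electronic energy at B3LYP-D3/TZVP in the gas phase (above the reactant as the data set optimised it on its own). Between the two isomers it gives a reaction energy of -1.9 kcal/mol in electronic energy at B3LYP-D3/TZVP in the gas phase (between the molecules of the two sides, each as the data set optimised it on its own). For the back reaction it gives a reverse barrier of 81.5 kcal/mol in electronic energy at B3LYP-D3/TZVP in the gas phase (above the product as the data set optimised it on its own).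

That leaves the four items of the forecast, taken one by one. On the barrier: the blind forecast of 45.0 kcal/mol for the barrier in electronic energy at B3LYP-D3/TZVP in the gas phase (above the reactant as the data set optimised it on its own) was 34.6 kcal/mol too low. On the position of the saddle point: the blind forecast that the transition state would be central holds: the saddle point is central. On the breaking bond to nitrogen: the blind forecast of 2.10 Å for C6-N3 at the transition state was 0.24 Å too short. On the breaking bond to oxygen: the forecast of 2.00 Å for C1-O4 was 0.01 Å too short, which counts as a hit.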